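Take the two molecules as drawn, and look at what sits on the reacting atoms. In `O=[C:4]=[C:9](F)F`, you find two fluorine atoms on C9, and C4 carries the oxygen. In `C[C:1]#[C:3]C(F)F`, the triple bond joins C1, which bears a methyl group, to C3, which bears a difluoromethyl group. What becomes of them? Here is the step: `O=[C:4]=[C:9](F)F.C[C:1]#[C:3]C(F)F>>C[C:1]1=[C:3](C(F)F)[C:9](F)(F)[C:4]1=O`. As drawn, from left to right, this step is a [2+2] cycloaddition of a ketene with an alkyne to a cyclobutenone.

Which bonds must you draw? Two bonds form, C9-C3 and C4-C1. C9-C4 drops to a single bond, and C1-C3 stands as a double bond in the product. The product carries a ring of four carbon atoms.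

Now, what do you mean when you say "the barrier" of this step? One saddle point can be quoted as several numbers, all correct, so there are questions to settle. How high does it stand? How far does that number move when the method changes? And does it move when the molecules leave empty space for a continuum?

Let us fix our footing: here the level is ωB97M-V/def2-TZVP//B3LYP-D3(BJ)/def2-SVP in the gas phase, energies are told in electronic energy and a barrier is measured from the complex of the two partners, save where something else is named. The calculation finds a 13.5 kcal/mol barrier above the complex of the two partners, in electronic energy at ωB97M-V/def2-TZVP//B3LYP-D3(BJ)/def2-SVP in the gas phase.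

Now hold the structures still and change the method. What do you get? Keeping the structures of the saddle point and of the minima on both sides as B3LYP-D3(BJ)/def2-SVP gave them, the barrier in electronic energy above the complex of the two partners in the gas phase is 10.9 kcal/mol at B3LYP-D3(BJ)/def2-SVP, 13.7 kcal/mol at M06-2X/def2-TZVP, 7.4 kcal/mol at PBE0-D3(BJ)/def2-TZVP and 13.5 kcal/mol at ωB97M-V/def2-TZVP. And against the method that produced the geometries? With B3LYP-D3(BJ)/def2-SVP as the reference, M06-2X/def2-TZVP//B3LYP-D3(BJ)/def2-SVP gives a barrier, counted from the complex of the two partners, that is 2.8 kcal/mol higher, in electronic energy in the gas phase. Now the other shift: with B3LYP-D3(BJ)/def2-SVP as the reference, PBE0-D3(BJ)/def2-TZVP//B3LYP-D3(BJ)/def2-SVP gives a barrier, counted from the complex of the two partners, that is 3.5 kcal/mol lower, in electronic energy in the gas phase.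

Last, the surroundings. What happens to the barrier in a continuum? The barrier, counted from the complex of the two partners, falls by 1.8 kcal/mol on the way from the gas phase into a conductor-like polarizable continuum model of acetonitrile, at B3LYP-D3(BJ)/def2-SVP, in electronic energy. With the second model of that solvent, the barrier, counted from the complex of the two partners, falls by 2.0 kcal/mol on the way from the gas phase into the SMD (solvation model based on density) continuum model of acetonitrile, at B3LYP-D3(BJ)/def2-SVP, in electronic energy. Take the other solvent: the barrier, counted from the complex of the two partners, moves by 1.0 kcal/mol on the way from the gas phase into a conductor-like polarizable continuum model of toluene, at B3LYP-D3(BJ)/def2-SVP, in electronic energy: the two values count as about the same. With its second model, the barrier, counted from the complex of the two partners, falls by 1.1 kcal/mol on the way from the gas phase into the SMD (solvation model based on density) continuum model of toluene, at B3LYP-D3(BJ)/def2-SVP, in electronic energy.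

Where does the step lead?

The step delivers a -67.6 kcal/mol reaction energy between the minima at the two ends of the path, in electronic energy at B3LYP-D3(BJ)/def2-SVP in the gas phase. The path ends with a -69.7 kcal/mol reaction energy between the minima at the two ends of the path, in electronic energy at ωB97M-V/def2-TZVP//B3LYP-D3(BJ)/def2-SVP in the gas phase.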